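`COC(=O)[C:1]1=[CH:5][CH:8]=[CH:2][CH2:3][S:4]1>>COC(=O)[C:1](/[CH:5]=[CH:8]\[CH:2]=[CH2:3])=[S:4]`

`CC(C)[C:1]1=[CH:5][CH:8]=[CH:2][CH2:3][S:4]1>>CC(C)[C:1](/[CH:5]=[CH:8]\[CH:2]=[CH2:3])=[S:4]`

Each of the two reactions drawn here, read from left to right, is a six-electron ring opening of a 2H-thiopyran, in which the bond from sulfur to the saturated ring carbon breaks, to an open-chain thiocarbonyl compound with a cis middle double bond.

The single change between the two structures is the group on C1: the methoxycarbonyl member carries an ester group there, attached through its carbonyl carbon, and the isopropyl member carries an isopropyl group, attached through its central carbon. The rest of the drawing is common to both members. Each reactant has a six-membered ring of one sulfur and five carbons, in which S4 is joined to C1 and to the methylene carbon C3, and double bonds link C1 to C5 and C8 to C2. One bond breaks, S4-C3, and no new bond forms. S4-C1, C8-C5 and C3-C2 each rise to a double bond, while C5-C1 and C2-C8 each drop to a single bond. The changed group stands next to S4, the sulfur end of the breaking bond, on a carbon that belongs to two of the bonds whose order changes. No bond inside either group changes in the drawing. In each product the chain runs from C1 through C5 and C8 to C2 and ends at the methylene carbon C3, and S4 is terminal on C1, which still bears the changed group.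

The barriers are given in electronic energy, in the gas phase; the energies at both levels rest on the geometries optimised at B3LYP-D3(BJ)/def2-SVP; a gap is called only where it is larger than 1.0 kcal/mol; for either member a barrier is the height above the reactant at its lowest located minimum.

At M06-2X/def2-TZVP, the methoxycarbonyl member has a barrier of 34.7 kcal/mol and the isopropyl member one of 32.9 kcal/mol; the isopropyl member's is the lower by 1.8 kcal/mol.

At ωB97M-V/def2-TZVP the barrier is 35.8 kcal/mol for the methoxycarbonyl member and 33.8 kcal/mol for the isopropyl member; the isopropyl member's is the lower by 2.0 kcal/mol.

Between M06-2X/def2-TZVP and ωB97M-V/def2-TZVP the two barriers move by +1.1 kcal/mol (the methoxycarbonyl member) and +0.9 kcal/mol (the isopropyl member); taken as the isopropyl member's barrier less the methoxycarbonyl member's, the gap is -1.8 kcal/mol at M06-2X/def2-TZVP and -2.0 kcal/mol at ωB97M-V/def2-TZVP, a move of 0.2 kcal/mol.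

With 263 pairs of 242 reactions of this class counted, the sizes of the moves have these medians: 1.2 kcal/mol for a barrier, 0.2 kcal/mol for a gap; for eight of ten gaps the move is 0.4 kcal/mol or less; the order that is called at M06-2X/def2-TZVP, in 154 pairs, stands at ωB97M-V/def2-TZVP in 148, is turned round in none and is too close to call in 6; this pair is among those counted.

With a further pair of the class in view, the gap at ωB97M-V/def2-TZVP is estimated as the gap at M06-2X/def2-TZVP, plus or minus 0.4 kcal/mol in eight cases of ten; the barriers themselves move at least twice as far: 1.2 kcal/mol in the median against 0.2 kcal/mol; how true either level is lies outside these numbers.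

This pair's gap moves by 0.2 kcal/mol, within the allowance of 0.4 kcal/mol; and the order stands: the lower barrier is the isopropyl member's at M06-2X/def2-TZVP and at ωB97M-V/def2-TZVP.

How often such an estimate holds was counted on some computed cases of the class; for further cases it may hold less often.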